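Which bonds does the step `C[NH:5][C:3](C)(N)[NH:1][CH3:9]>>[H]/[N:1]=[C:3](\C)N.C[NH:5][CH3:9]` make and break, and what sits at its reacting atoms? Sorted by what happens to the bonds, this step stands with steps that start from one molecule, from a public data set, recomputed at one level, in which likewise a carbon-nitrogen bond forms, two carbon-nitrogen bonds break and a carbon-nitrogen single bond becomes a double bond. Of a structure only the changing bonds, and which of them have an atom in common, decide on membership; 10 non-hydrogen atoms is the largest member's size.

The bonds to be made and broken are these: C9-N5 forms, C9-N1 breaks, C3-N5 breaks, and C3-N1 rises to a double bond. The reactant `C[NH:5][C:3](C)(N)[NH:1][CH3:9]` is an open chain with a saturated carbon, C3, at its centre. C3 carries four single bonds: to a methyl group, to a plain amino group, and to the two nitrogens N1 and N5. N1 bears one hydrogen and the methyl carbon C9. N5 bears one hydrogen and a methyl group that has no label. C9 carries three hydrogens, and N1 is its one heavy neighbour. At the saddle point the reacting atoms C3, N1, C9 and N5 form a ring of four atoms. The step gives two molecules. In the amidine `[H]/[N:1]=[C:3](\C)N`, C3 carries the methyl group, the amino group and the double bond to N1, and N1 bears one hydrogen. In dimethylamine `C[NH:5][CH3:9]`, the new bond to C9 gives N5 two methyl groups beside its hydrogen.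

Both barriers count from the minimum at the reactant end of the path, at B3LYP-D3(BJ)/def2-SVP in the gas phase, with geometries and harmonic frequencies of that level; in this class one molecule passes through the saddle point. Zero-point energy is what a molecule's vibrations keep at absolute zero; a barrier takes in its change from starting point to saddle point. -3.0 kcal/mol: that is the correction of this step, whose barrier is 82.0 kcal/mol in electronic energy and 79.0 kcal/mol with zero-point energy. In the 156 steps counted for this class the median correction is -2.5 kcal/mol, four in five from -3.6 kcal/mol to -1.6 kcal/mol; this step's correction lies inside that range. A margin of 1.1 kcal/mol around the electronic barrier less 2.5 kcal/mol took in at least four in five of these steps: keep it for a further step. For this step the median correction gives 79.5 kcal/mol, the computed barrier 79.0 kcal/mol: a gap of 0.5 kcal/mol, inside the margin.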